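The forecaster thought first of boron and the triple bond. The structures in question are these: `Br[C:6]#[CH:2].C[BH:5]C>>C[B:5](C)[C:6](Br)=[CH2:2]`. As drawn, from left to right, this step is a hydroboration of an alkyne by a free monomeric borane, boron and hydrogen adding to one side over four centres. Partner A is `[CH:2]#[C:6]Br`, which bears C2 and C6, and partner B is `C[BH:5]C`, which bears B5 and H5. C6 carries the bromine, C2 carries one hydrogen, and the two are joined by the triple bond. B5 carries two methyl groups and H5. C6-B5 and C2-H5 form, B5-H5 breaks, and C6-C2 drops to a double bond.

The forecaster reasoned that the inductive pull of the bromine would slow the attack at C6. It expected the barrier to carry that extra cost. The forecaster reasoned that the boron-carbon bond would lead the hydrogen shift in this step. C6-B5 should then sit within bonding range at the saddle point and should still be longer than a finished bond. C2-H5 should still be stretched against a normal bond of its kind, while the hydrogen shift should lag. The forecaster argued that the forming bonds would still be extended and that the breaking bond would be only partly stretched. The forecaster concluded that the transition state would be central, with bond-making and bond-breaking in rough balance.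

Now to the optimised saddle point, one bond at a time. For the new boron-carbon link the path ends with C6-B5 at 1.57 Å at the product end of the path. Back at the top of the climb, the optimised structure has C6-B5 at 1.91 Å at the transition state; the forecast of 1.90 Å for C6-B5 was 0.01 Å too short, which counts as a hit. The path ends with C2-H5 at 1.09 Å at the product end of the path for the hydrogen's new link. The top of the climb has C2-H5 at 2.02 Å at the transition state. The forecast of 1.50 Å for C2-H5 was 0.52 Å too short. The bond that must break is B5-H5. The path opens with B5-H5 at 1.22 Å at the reactant end of the path. At the top of the climb the calculation has B5-H5 at 1.24 Å at the transition state.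

How far has each bond come? The charges are IAO charges and the bond orders are of Wiberg's kind, in the IAO basis, at B3LYP-D3(BJ)/def2-SVP. The same structure carries C6-B5 with a bond order of 0.42 at the transition state, C2-H5 with a bond order of 0.07 and B5-H5 with a bond order of 0.83. Alongside them stands C6-C2 with a bond order of 2.37. C6-B5 has made 39% of its change in bond order, C2-H5 has made 7% of its change in bond order and B5-H5 has made 14% of its change in bond order. The three forming and breaking bonds have made 20% of their change in bond order on average. The blind forecast that the transition state would be central does not hold: this is an early transition state. At the transition state, C6-B5 is further along than C2-H5. Along the path the bonds change in one stage. The geometry shows a synchronicity of 0.53 at the transition state.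

Charge moves as well. Partner A has given up 0.22 e of charge at the transition state, and partner B has taken up 0.22 e of charge at the transition state. On the boron itself the path opens with B5 with a charge of 0.21 e at the reactant end of the path and reaches B5 with a charge of 0.05 e at the transition state. On the terminal carbon it opens with C2 with a charge of -0.20 e at the reactant end of the path and reaches C2 with a charge of -0.09 e at the transition state. The frontier orbitals of the separate partners give one more view: the gap from the HOMO of partner B to the LUMO of partner A at B3LYP-D3(BJ)/def2-SVP, 8.4 eV, is larger than the gap from the HOMO of partner A to the LUMO of partner B at B3LYP-D3(BJ)/def2-SVP, 6.7 eV.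

The energies come last, and barriers are counted from the complex of the two partners; unless something else is named they are given in electronic energy, in the gas phase, at ωB97M-V/def2-TZVP//B3LYP-D3(BJ)/def2-SVP. Across the whole step the calculation gives a reaction energy of -56.6 kcal/mol in electronic energy between the minima at the two ends of the path at ωB97M-V/def2-TZVP//B3LYP-D3(BJ)/def2-SVP in the gas phase. Reaching the top of the climb has a price for each partner: the electronic distortion energy of partner A at B3LYP-D3(BJ)/def2-SVP in the gas phase, 4.3 kcal/mol, is smaller than that of partner B, 14.0 kcal/mol. Against that price stands an electronic interaction energy of -16.3 kcal/mol between the two distorted partners at the transition state at B3LYP-D3(BJ)/def2-SVP in the gas phase. With the saddle point and the minima on both sides kept as optimised at B3LYP-D3(BJ)/def2-SVP, the barrier in electronic energy above the complex of the two partners in the gas phase comes to 6.4 kcal/mol at B3LYP-D3(BJ)/def2-SVP, 8.1 kcal/mol at B3LYP/6-31G(d), 8.7 kcal/mol at B3LYP-D3(BJ)/def2-TZVP, 3.4 kcal/mol at PBE0-D3(BJ)/def2-TZVP and 6.9 kcal/mol at ωB97M-V/def2-TZVP. The blind forecast of 12.0 kcal/mol for the barrier in electronic energy above the complex of the two partners at ωB97M-V/def2-TZVP//B3LYP-D3(BJ)/def2-SVP in the gas phase was 5.1 kcal/mol too high.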